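What barrier does the step `C[N-:4][N+:8]#[C:9]C(F)(F)F.CC(C)(C)C[C:7]#[CH:6]>>CC(C)(C)C[c:7]1[n:4](C)[n:8][c:9](C(F)(F)F)[cH:6]1` have, and what does its transition state look like?

The forecaster saw the structures, the bonds that change, the level and the medium; it saw no number of the calculation. The structures show a nitrile imine with a formal negative charge on N4, which carries a methyl group, and a formal positive charge on N8, which is triply bonded to C9. C9 carries the trifluoromethyl group. The alkyne ends in a triple bond between C7, which carries a neopentyl group, and C6, which carries a hydrogen. C9-C6 and N4-C7 form in this step, and the product is a five-membered ring made of N4, N8, C9, C6 and C7.

The step drawn here, read from left to right, is a 1,3-dipolar cycloaddition of a nitrile imine to an alkyne.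

The forecaster reasoned that the trifluoromethyl group would draw electron density away from C9 and that this carbon would be the electrophilic end of the dipole. It thought that N4 would be the electron-rich end. It expected the neopentyl group to push electron density toward C6, which would also carry the larger frontier-orbital coefficient. The forecaster judged the electronic match good and the dipole highly reactive, and it inferred a figure for the barrier from these two judgements. The forecaster expected the electrophilic C9 meeting the nucleophilic C6 to draw C9-C6 in at the transition state. It expected the neopentyl group on C7 to slow N4-C7 and to keep that distance the greater of the two. The forecaster concluded that long forming bonds, a mildly bent alkyne and an exothermic ring closure would place the transition state early on the path.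

The height of the climb comes first. Barriers are counted from the complex of the two partners; unless something else is named they are given in electronic energy, in the gas phase, at PBE0-D3(BJ)/def2-TZVP//B3LYP-D3(BJ)/def2-SVP. The calculation gives a barrier of 10.7 kcal/mol in electronic energy above the complex of the two partners at PBE0-D3(BJ)/def2-TZVP//B3LYP-D3(BJ)/def2-SVP in the gas phase; the blind forecast of 11.0 kcal/mol for the barrier in electronic energy above the complex of the two partners at PBE0-D3(BJ)/def2-TZVP//B3LYP-D3(BJ)/def2-SVP in the gas phase lies 0.3 kcal/mol over the calculated value and counts as a hit. For the whole step there is a -112.6 kcal/mol reaction energy in electronic energy between the minima at the two ends of the path at PBE0-D3(BJ)/def2-TZVP//B3LYP-D3(BJ)/def2-SVP in the gas phase. On the course of the path, the path runs in one stage.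

The geometry of the saddle point comes next. For the carbon-carbon contact, the optimised structure has a C9-C6 distance of 2.27 Å at the transition state; the forecast of 2.15 Å for C9-C6 is 0.12 Å shorter than the calculated value and counts as a hit. The other forming bond stands at an N4-C7 distance of 2.59 Å. The forecast of 2.45 Å for N4-C7 is 0.14 Å shorter than the calculated value and counts as a hit. In the finished ring the same two bonds measure a C9-C6 distance of 1.41 Å at the product end of the path and an N4-C7 distance of 1.37 Å.

By bond order is meant the Wiberg bond order in the IAO basis, by charge the IAO charge, at B3LYP-D3(BJ)/def2-SVP. On that measure the saddle point has a C9-C6 bond order of 0.23 at the transition state and an N4-C7 bond order of 0.14. Inside the partners the computed structure has an N8-N4 bond order of 1.55, a C9-N8 bond order of 1.98 and a C6-C7 bond order of 2.65. Along the path N4-C7 lags behind C9-C6. The two forming bonds are related by a synchronicity of 0.79 at the transition state. C9-C6 has made 17% of its change in bond order at the transition state, and N4-C7 has made 11% of its change in bond order. The two forming bonds have made 14% of their change in bond order on average; the blind forecast that the transition state would be early holds: the saddle point is early. PBE0-D3(BJ)/def2-TZVP puts this step's reaction energy too low: on the same geometries ωB97M-V/def2-TZVP gives -110.3 kcal/mol.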